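Notes to self on the methane loss from `[H]/N=C(/C)N(C)CC`. Start with what sits where, using the labelled drawing `[H]/N=C(/C)[N:6](C)[CH2:9][CH3:5]`. N6 is the amine-type nitrogen. It carries a methyl group, the carbon of the amidine unit (which itself bears a methyl group and the imine nitrogen with its hydrogen), and C9. C9 is the methylene carbon of the ethyl group: it holds H9, one further hydrogen, and the terminal methyl carbon C5.

The products are `[H]/[C-:9]=[N+:6](C)/C(C)=N\[H]` and `[CH4:5]`. Methane has to be put together from pieces that both hang on C9. C9-C5 breaks, C9-H9 breaks, and C5-H9 forms. What stays behind is drawn with a formal negative charge on C9, a formal positive charge on N6, and a double bond between them, so C9-N6 gains double-bond character. C9 keeps a single hydrogen. The reacting atoms C9, C5 and H9 make a ring of three atoms at the transition state.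

Questions to carry along the path. How high is the climb? Where on the path does the transition state lie? Does the path have one stage or several? And how do the hydrogen's old bond and its new bond compare at the top?

Conventions before anything else: the bond orders are of Wiberg's kind, in the IAO basis and the charges are IAO charges. For energies, barriers are counted from the minimum at the reactant end of the path; unless something else is named they are given in electronic energy, in the gas phase, at B3LYP-D3(BJ)/def2-SVP.

On the overall form, the path runs in one stage.

Now walk it from the reactant end. The thing to look at on the way up is the triangle: how long the carbon-carbon edge is, whether H9 still belongs to C9, and how close it has come to C5. The calculation gives a point on the climb where, 26% into the stretch of the path in which the bonds change, the electronic energy at B3LYP-D3(BJ)/def2-SVP in the gas phase stands at 75.5 kcal/mol above the minimum at the reactant end of the path; C5-H9 is 1.67 Å long (bond order 0.13), C9-H9 is 1.12 Å long (0.81), C9-C5 is 2.26 Å long (0.69).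

Next, the top. The calculation finds that the transition state lies at 36% of the stretch of the path in which the bonds change. As for its character, judged by how far the bond changes have come, the transition state is early. For the two bonds to the hydrogen, at the transition state, C9-H9 and C5-H9 are about equally far along.

The height of that saddle point comes out as a barrier of 79.1 kcal/mol in electronic energy above the minimum at the reactant end of the path at B3LYP-D3(BJ)/def2-SVP in the gas phase. On the same geometries, the second level gives a barrier of 83.5 kcal/mol in electronic energy above the minimum at the reactant end of the path at ωB97M-V/def2-TZVP//B3LYP-D3(BJ)/def2-SVP in the gas phase.

For my own bookkeeping, the midpoints of the three changes. The calculation finds that C9-C5 reaches half of its change at 37% of the stretch of the path in which the bonds change. For the hydrogen, C9-H9 reaches half of its change at 41% of that stretch, and C5-H9 reaches half of its change at 42% of that stretch.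

Last, look past the top, toward the product end. What to check there is whose hydrogen H9 now is, and what remains of the link between C5 and C9. The calculation gives a point where, 51% into the stretch of the path in which the bonds change, the electronic energy at B3LYP-D3(BJ)/def2-SVP in the gas phase stands at 72.6 kcal/mol above the minimum at the reactant end of the path; C5-H9 is 1.14 Å long (bond order 0.69), C9-H9 is 1.45 Å long (0.26), C9-C5 is 2.37 Å long (0.24).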